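`CC(=O)OC[C:5](=[O:9])[CH:10]=[C:4]=[O:1].[CH:8]#[CH:6]>>CC(=O)OC[c:5]1[o:9][cH:8][cH:6][c:4](=[O:1])[cH:10]1`

`FC(F)[C:5]([CH:10]=[C:4]=[O:1])=[O:9].[CH:8]#[CH:6]>>FC(F)[c:5]1[cH:10][c:4](=[O:1])[cH:6][cH:8][o:9]1`

The two reactions shown share their class: either one, taken from left to right as drawn, is a [4+2] cycloaddition of an alpha-oxoketene with an alkyne to a 4H-pyran-4-one.

One group separates the two reactions: the acetoxymethyl member has an acetoxymethyl group on C5, and the difluoromethyl member has a difluoromethyl group there. The left-hand side of each reaction holds two molecules. One is an open chain in which C5 is doubly bonded to O9 and singly bonded to C10, and C10, C4 and O1 form the ketene end. The other is the alkyne, with C8 and C6 joined by a triple bond. The right-hand side of each reaction holds one molecule, built on a six-membered ring. Going round that ring from the oxygen, the atoms are O9, C8, C6, C4, C10 and C5. Two bonds are new on the right-hand side: O9-C8 and C4-C6. No link between two atoms is gone. O9-C5 drops to a single bond, C10-C4 drops to a single bond, and C5-C10 rises to a double bond. C8-C6, triple on the left-hand side, is double on the right-hand side. On both sides the changed group is attached directly to C5, an atom whose bonds change. On the right-hand side it stands outside the ring. C5 takes no new bond itself, but its neighbour O9 is one end of O9-C8.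

Which member has the lower, that is the more negative, reaction energy is said only for differences above 1.0 kcal/mol; reactants and products keep the structures optimised at B3LYP-D3(BJ)/def2-SVP, at whichever level their energy is computed; the four reaction energies are electronic energies, computed for the gas phase; either member's reaction energy is a difference between the separate, relaxed molecules of the two sides: right-hand side less left-hand side.

Taken at B3LYP-D3(BJ)/def2-SVP, the reaction energy is -61.4 kcal/mol in the acetoxymethyl member's case and -63.4 kcal/mol in the difluoromethyl member's, so that the difluoromethyl member lies 2.0 kcal/mol lower.

At ωB97M-V/def2-TZVP the acetoxymethyl member shows a reaction energy of -56.4 kcal/mol, the difluoromethyl member one of -57.1 kcal/mol, 0.7 kcal/mol from each other: no lower member is named.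

The difluoromethyl member's reaction energy less the acetoxymethyl member's equals the energy of an exchange on paper, in which the difluoromethyl member's reaction runs forwards and the acetoxymethyl member's backwards.

On going from B3LYP-D3(BJ)/def2-SVP to ωB97M-V/def2-TZVP the reaction energy of the acetoxymethyl member shifts by +5.0 kcal/mol, the one of the difluoromethyl member by +6.3 kcal/mol; the difference between the two changes by 1.3 kcal/mol, from -2.0 kcal/mol to -0.7 kcal/mol.

For this class the count runs over 333 pairs, which draw on 229 reactions: this change of level shifts a reaction energy by 6.0 kcal/mol and the difference within a pair by 0.6 kcal/mol, median sizes; in eight pairs out of ten the difference changes by at most 1.4 kcal/mol; for the 217 pairs that can be ranked at B3LYP-D3(BJ)/def2-SVP, the ranking at ωB97M-V/def2-TZVP is the same in 194, reversed in none and too close to call in 23; this pair was itself counted.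

If the pair is a new one of this class, the difference at ωB97M-V/def2-TZVP can be put equal to the one at B3LYP-D3(BJ)/def2-SVP, a rule that is off by 1.4 kcal/mol or less eight times out of ten; of the 217 ranked pairs the ranking survives in 194; for a single reaction energy the median shift is 6.0 kcal/mol, two times the difference's 0.6 kcal/mol or more; the accuracy of either level is not what these counts test.

Held against that rule, this pair's difference changes by 1.3 kcal/mol, within the rule's 1.4 kcal/mol; the difluoromethyl member lies lower at B3LYP-D3(BJ)/def2-SVP, while at ωB97M-V/def2-TZVP no lower member can be named.

How often such an estimate holds was counted on some computed cases of the class; for further cases it may hold less often.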